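Read as drawn, the diene `[CH2:5]=[CH:4][C:6](=[CH2:2])OC(C)=O` carries an acetoxy group on C6, the inner carbon that lies between the methylene end C2 and the vinyl unit made of C4 and C5. Its partner `[CH2:3]=[CH:9]C=O` bears an aldehyde group on C9 and nothing but hydrogen on C3. In the step the bonds C5-C3 and C2-C9 form, and the product `CC(=O)O[C:6]1=[CH:4][CH2:5][CH2:3][C@@H:9](C=O)[CH2:2]1` holds a ring of six carbon atoms with the aldehyde group on the stereocentre C9. The path treated is the exo one, with a ring of six reacting atoms at the transition state.

The forecaster reasoned that the ester oxygen on C6 feeds electron density into the diene. It reasoned that the aldehyde group draws density out of the alkene of the partner. To the forecaster this pairing was the favourable polarity match, so the barrier should lie below that of the unsubstituted parent pair. The forecaster thought the exo arrangement would cost something against the endo one. For the reaction energy it reasoned that two pi bonds are traded for two sigma bonds, and it expected the loss of conjugation in both partners to temper the release.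

A convention comes before any value: what follows is electronic energy at ωB97M-V/def2-TZVP on geometries from B3LYP-D3(BJ)/def2-SVP in the gas phase wherever nothing else is named, with each barrier counted from the separated molecules. For the saddle point the calculation finds a barrier in electronic energy above the separated molecules at ωB97M-V/def2-TZVP//B3LYP-D3(BJ)/def2-SVP in the gas phase that comes to 15.0 kcal/mol. The blind forecast of 18.0 kcal/mol for the barrier in electronic energy above the separated molecules at ωB97M-V/def2-TZVP//B3LYP-D3(BJ)/def2-SVP in the gas phase came out 3.0 kcal/mol too high. On the energy of the whole step, the blind forecast of -38.0 kcal/mol for the reaction energy in electronic energy between the separate, relaxed molecules of the two sides at ωB97M-V/def2-TZVP//B3LYP-D3(BJ)/def2-SVP in the gas phase came out 10.4 kcal/mol too high.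

The same saddle point can be quoted in other kinds of energy. With the vibrational ground level included, going from electronic energy to electronic energy with zero-point energy at B3LYP-D3(BJ)/def2-SVP in the gas phase raises the barrier, counted from the separated molecules, by 1.9 kcal/mol. The enthalpy of activation is the difference in heat content between the transition state and the starting molecules, thermal terms included. Here going from electronic energy to enthalpy at B3LYP-D3(BJ)/def2-SVP in the gas phase moves the barrier, counted from the separated molecules, by 1.0 kcal/mol, which counts as about the same. The next kind is the free energy, and going from electronic energy to free energy (harmonic, 1 atm) at B3LYP-D3(BJ)/def2-SVP in the gas phase raises the barrier, counted from the separated molecules, by 15.2 kcal/mol. With the other treatment of the low modes, going from electronic energy to free energy (low modes after Grimme, 1 atm) at B3LYP-D3(BJ)/def2-SVP in the gas phase raises the barrier, counted from the separated molecules, by 15.5 kcal/mol. Changing the standard state as well leaves a barrier in free energy (low modes after Grimme, 1 M) above the separated molecules at ωB97M-V/def2-TZVP//B3LYP-D3(BJ)/def2-SVP in the gas phase that comes to 28.6 kcal/mol.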